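Notes to self on this cycloaddition, structures before anything else. The three-atom partner is `CC(=O)[C:1]#[N+:2][N-:7]C`: C1 carries an acetyl group and is drawn with a triple bond to N2, which bears the formal positive charge. N7 is bonded to N2, bears the formal negative charge, and carries a methyl group. The two-atom partner is `FC(F)(F)[C:9]#[CH:4]`: C9 holds the trifluoromethyl group, and C4 is the terminal alkyne carbon with its one hydrogen. The product is `CC(=O)[c:1]1[n:2][n:7](C)[cH:4][c:9]1C(F)(F)F`, a five-membered ring made of three carbons and two nitrogens.

Reading the atom map: C1-C9 forms and N7-C4 forms. That puts the acetyl-bearing carbon next to the trifluoromethyl-bearing carbon in the ring, and the methylated nitrogen next to the carbon that keeps its hydrogen. As drawn, the triple bonds C1-N2 and C9-C4 both end up as ring bonds of the product. The formal charges on N2 and N7 are gone in the product drawing.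

Questions to carry along the path. Where in the bond-changing stretch does the transition state lie? How long are the two new bonds there? Does one of them close while the other waits, or do they go as a pair? How high is the barrier, and where does the energy stand near the product end?

Conventions, stated once. For what the bond numbers mean, charges are IAO charges and bond orders are Wiberg bond orders in the IAO basis. For the energies, the level is B3LYP-D3(BJ)/def2-SVP in the gas phase and the energies are given in electronic energy, unless something else is named; a barrier is counted from the complex of the two partners.

Now walk the path from the reactant end. The place to stop is the top of the energy profile, and the things to look at there are the two gaps between the partners, C1 to C9 and N7 to C4. On locating the saddle point, the transition state comes at 24% of the stretch of the path in which the bonds change. At that spot, 24% into the stretch of the path in which the bonds change, the electronic energy at B3LYP-D3(BJ)/def2-SVP in the gas phase stands at 9.1 kcal/mol above the complex of the two partners; C1-C9 is 2.42 Å long (bond order 0.19), N7-C4 is 2.32 Å long (0.21).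

The barrier of the path itself is a barrier in electronic energy above the complex of the two partners at B3LYP-D3(BJ)/def2-SVP in the gas phase that comes to 9.1 kcal/mol. A single-point check on the same geometries returns a barrier in electronic energy above the complex of the two partners at ωB97M-V/def2-TZVP//B3LYP-D3(BJ)/def2-SVP in the gas phase that comes to 10.4 kcal/mol.

Next, the question of sequence for the two new bonds. Followed from one end to the other, along the path N7-C4 and C1-C9 change together.

Last stop is close to the product end, where the ring atoms are in place. Check the same two distances again, their bond orders, and the energy against the complex. In the calculation, 97% into the stretch of the path in which the bonds change, the electronic energy at B3LYP-D3(BJ)/def2-SVP in the gas phase stands at 78.7 kcal/mol below the complex of the two partners; C1-C9 is 1.53 Å long (bond order 1.18), N7-C4 is 1.42 Å long (1.21).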